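What actually sits on the reacting atoms? In `C[C:3]#[N+:1][CH2-:8].C1CO[CH:9]=[CH:2]C1>>C[C:3]1=[N:1][CH2:8][C@@H:2]2CCCO[C@H:9]12`, C3 carries a methyl group and is joined to N1, which bears the formal positive charge, while C8 is a methylene end with the formal negative charge. In the other molecule, C9 carries the ring oxygen, C2 carries a ring methylene group, and the two share the double bond. Two bonds form, C3-C9 and C8-C2, while C3-N1 drops from a triple to a double bond and C9-C2 drops to a single bond. The drawn product has a five-membered ring of C3, N1, C8, C2 and C9, and it shares the C9-C2 bond with the six-membered ring that holds the oxygen.

As drawn, from left to right, this step is a 1,3-dipolar cycloaddition of a nitrile ylide to an alkene.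

What has to be known before a barrier for this step means anything? To begin with, where the geometries came from: the saddle point and the minima on both sides were optimised at B3LYP-D3(BJ)/def2-SVP, and each other level named here is a single point on those geometries. A sceptic then has two questions. How far does the barrier differ when the basis set alone changes? And how far does it differ when functional and basis set change at once?

One convention is needed for the answers: energies are given in electronic energy at B3LYP-D3(BJ)/def2-SVP in the gas phase and a barrier is counted from the separated molecules, unless something else is named.

Take the basis set alone: going from B3LYP-D3(BJ)/def2-SVP to B3LYP-D3(BJ)/def2-TZVP//B3LYP-D3(BJ)/def2-SVP, in electronic energy in the gas phase, raises the barrier, counted from the separated molecules, by 2.3 kcal/mol. Now change functional and basis set at once: going from B3LYP-D3(BJ)/def2-SVP to M06-2X/6-31G(d)//B3LYP-D3(BJ)/def2-SVP, in electronic energy in the gas phase, moves the barrier, counted from the separated molecules, by 0.5 kcal/mol: the two values count as about the same.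

A shift is only a difference between two levels. What are the barriers themselves, one level at a time? On the geometries optimised at B3LYP-D3(BJ)/def2-SVP, the saddle point's and those of the minima on both sides, the barrier in electronic energy above the separated molecules in the gas phase comes to 8.7 kcal/mol at B3LYP-D3(BJ)/def2-SVP, 11.0 kcal/mol at B3LYP-D3(BJ)/def2-TZVP, 9.2 kcal/mol at M06-2X/6-31G(d) and 7.7 kcal/mol at PBE0-D3(BJ)/def2-SVP.

That leaves the other end of the path. How far apart in energy are the two sides of the step, with each molecule relaxed on its own? The calculation places the step at a reaction energy of -66.8 kcal/mol at B3LYP-D3(BJ)/def2-SVP in the gas phase, in electronic energy, between the separate, relaxed molecules of the two sides. The first of the single points comes to a reaction energy of -61.7 kcal/mol at B3LYP-D3(BJ)/def2-TZVP//B3LYP-D3(BJ)/def2-SVP in the gas phase, in electronic energy, between the separate, relaxed molecules of the two sides. The remaining two give a reaction energy of -77.3 kcal/mol at M06-2X/6-31G(d)//B3LYP-D3(BJ)/def2-SVP in the gas phase, in electronic energy, between the separate, relaxed molecules of the two sides and a reaction energy of -76.5 kcal/mol at PBE0-D3(BJ)/def2-SVP//B3LYP-D3(BJ)/def2-SVP in the gas phase, in electronic energy, between the separate, relaxed molecules of the two sides. Outside that comparison, ωB97M-V/def2-TZVP, which benchmarks usually find more accurate, gives this step a reaction energy of -73.7 kcal/mol on the same geometries. ωB97M-V/def2-TZVP also gives this step a barrier of 12.0 kcal/mol, though there it is not clearly the better level.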